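What sits on the reacting atoms of `CC(C)(C)[C:2]#[N+:9][CH2-:7].CS[C:8]#[CH:5]>>CS[C:8]1=[CH:5][C:2](C(C)(C)C)=[N:9][CH2:7]1`? A tert-butyl group stands on C2, which is triply bound to N9, and N9 carries the formal positive charge. C7 is a methylene end with the formal negative charge. On the other partner a methylthio group stands on C8, and C5 bears a single hydrogen. The step drawn here, read from left to right, is a 1,3-dipolar cycloaddition of a nitrile ylide to an alkyne. Two bonds form, C2-C5 and C7-C8. The product holds a five-membered ring.

What would the structures alone promise? The forecaster judged the dipole very reactive and easily distorted. The forecaster reasoned that a high-lying occupied orbital on C7 would seek out C8, and that sulfur would polarize the alkyne. The forecaster expected a low barrier and expected the tert-butyl group to add little to the climb. For the overall balance, the forecaster expected a strongly favourable reaction, because two pi bonds would give way to two strong sigma bonds and the charged dipole would become a neutral cyclic imine.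

Which barrier, though, and measured how? The level is ωB97M-V/def2-TZVP//B3LYP-D3(BJ)/def2-SVP in the gas phase, the energies are given in electronic energy and a barrier is counted from the separated molecules, unless something else is named. On those terms the calculation gives a barrier that comes to 4.4 kcal/mol above the separated molecules, in electronic energy at ωB97M-V/def2-TZVP//B3LYP-D3(BJ)/def2-SVP in the gas phase. The blind forecast of 8.0 kcal/mol for the barrier in electronic energy above the separated molecules at ωB97M-V/def2-TZVP//B3LYP-D3(BJ)/def2-SVP in the gas phase was 3.6 kcal/mol too high.

Is the bare electronic figure enough? Zero-point energy brings a barrier that comes to 5.0 kcal/mol above the separated molecules, in electronic energy with zero-point energy at ωB97M-V/def2-TZVP//B3LYP-D3(BJ)/def2-SVP in the gas phase. Enthalpy brings a barrier that comes to 4.9 kcal/mol above the separated molecules, in enthalpy at ωB97M-V/def2-TZVP//B3LYP-D3(BJ)/def2-SVP in the gas phase. A sceptic pauses at free energy, where the calculation shows a barrier that comes to 17.1 kcal/mol above the separated molecules, in free energy (harmonic, 1 atm) at ωB97M-V/def2-TZVP//B3LYP-D3(BJ)/def2-SVP in the gas phase. The treatment of low modes brings a barrier that comes to 17.8 kcal/mol above the separated molecules, in free energy (low modes after Grimme, 1 atm) at ωB97M-V/def2-TZVP//B3LYP-D3(BJ)/def2-SVP in the gas phase. A standard state is the fixed concentration or pressure at which each molecule's free energy is counted. With a molar reference, the harmonic treatment reaches a barrier that comes to 15.2 kcal/mol above the separated molecules, in free energy (harmonic, 1 M) at ωB97M-V/def2-TZVP//B3LYP-D3(BJ)/def2-SVP in the gas phase. Low modes at that reference bring a barrier that comes to 15.9 kcal/mol above the separated molecules, in free energy (low modes after Grimme, 1 M) at ωB97M-V/def2-TZVP//B3LYP-D3(BJ)/def2-SVP in the gas phase.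

Does the zero of the count matter? The two partners also form a complex, and from that minimum the calculation gives a barrier that comes to 7.3 kcal/mol above the complex of the two partners, in electronic energy at ωB97M-V/def2-TZVP//B3LYP-D3(BJ)/def2-SVP in the gas phase. In free energy the complex yields a barrier that comes to 8.7 kcal/mol above the complex of the two partners, in free energy (low modes after Grimme, 1 atm) at ωB97M-V/def2-TZVP//B3LYP-D3(BJ)/def2-SVP in the gas phase.

Where does the step lead? The path closes with a -97.2 kcal/mol reaction energy between the minima at the two ends of the path, in electronic energy at ωB97M-V/def2-TZVP//B3LYP-D3(BJ)/def2-SVP in the gas phase. The geometry calculation shows a -93.4 kcal/mol reaction energy between the minima at the two ends of the path, in electronic energy at B3LYP-D3(BJ)/def2-SVP in the gas phase. The step also has a -100.0 kcal/mol reaction energy between the separate, relaxed molecules of the two sides, in electronic energy at ωB97M-V/def2-TZVP//B3LYP-D3(BJ)/def2-SVP in the gas phase. The blind forecast of -66.0 kcal/mol for the reaction energy in electronic energy between the separate, relaxed molecules of the two sides at ωB97M-V/def2-TZVP//B3LYP-D3(BJ)/def2-SVP in the gas phase was 34.0 kcal/mol too high.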